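`C/[N:5]=[C:7](\c1cccc([N+](=O)[O-])c1)[N:6]=[N+:4]=[N-:3]>>C[n:5]1[c:7](-c2cccc([N+](=O)[O-])c2)[n:6][n:4][n:3]1`

`CCC/[C:7]([N:6]=[N+:4]=[N-:3])=[N:5]\C>>CCC[c:7]1[n:6][n:4][n:3][n:5]1C`

The two reactions shown share their class: either one, taken from left to right as drawn, is an azide-tetrazole ring closure.

The 3-nitrophenyl member and the propyl member share the same working part. On the left-hand side of each stands an open chain: N5 carries a methyl group and is double-bonded to C7, C7 is single-bonded to N6, and N6 is joined through N4 to N3, the three nitrogens of an azide group. On the right-hand side of each stands a tetrazole ring, with four nitrogens and one carbon among its five atoms. The right-hand side has one bond that the left-hand side has not: N5-N3, which closes the ring by joining the end of the azide group to the nitrogen that bears the methyl group. No bond is gone in either member. N5-C7, drawn double on the left, and C7-N6, drawn single on the left, are both ring bonds on the right, and the plus and minus charges drawn on N4 and N3 are gone.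

The one group that differs is the group on C7, an atom whose bonds change, and it sits directly on C7 on both sides. In the 3-nitrophenyl member, C7 is bonded to a carbon of a benzene ring, and the nitro group stands at the meta position of that ring, away from the atoms whose bonds change. In the propyl member, C7 is bonded to the end carbon of a chain of three carbons.

Either member's reaction energy is a difference between the reactant and the product, each at its lowest located minimum: right-hand side less left-hand side; the structures of reactants and products were optimised once, at B3LYP-D3(BJ)/def2-SVP, and both levels use them; lower means more negative or less positive, and a lower member is named only where the two differ by more than 1.0 kcal/mol; what is compared throughout is the electronic reaction energy in the gas phase.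

Taken at B3LYP-D3(BJ)/def2-SVP, the reaction energy is -18.1 kcal/mol in the 3-nitrophenyl member's case and -16.5 kcal/mol in the propyl member's, so that the 3-nitrophenyl member lies 1.6 kcal/mol lower.

At B3LYP-D3(BJ)/def2-TZVP the reaction energy of the 3-nitrophenyl member is -16.5 kcal/mol and that of the propyl member -15.5 kcal/mol: a difference of 1.0 kcal/mol, too close to call.

The propyl member's reaction energy less the 3-nitrophenyl member's equals the energy of an exchange on paper, in which the propyl member's reaction runs forwards and the 3-nitrophenyl member's backwards.

On going from B3LYP-D3(BJ)/def2-SVP to B3LYP-D3(BJ)/def2-TZVP the reaction energy of the 3-nitrophenyl member shifts by +1.6 kcal/mol, the one of the propyl member by +1.0 kcal/mol; the difference reads +1.6 kcal/mol at B3LYP-D3(BJ)/def2-SVP and +1.0 kcal/mol at B3LYP-D3(BJ)/def2-TZVP and so changes by 0.6 kcal/mol.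

Within the class (447 counted pairs from 391 reactions), the median sizes are 0.1 kcal/mol for the shift of a reaction energy and 0.1 kcal/mol for the change of a difference; in eight pairs out of ten the change stays at 0.3 kcal/mol or less; 162 pairs can be ranked at B3LYP-D3(BJ)/def2-SVP, and at B3LYP-D3(BJ)/def2-TZVP the ranking is unchanged in 153, reversed in none and lost, as too close, in 9; this pair is one of the pairs counted for the class.

If a pair is a new one of this class, estimate the difference at B3LYP-D3(BJ)/def2-TZVP by the one at B3LYP-D3(BJ)/def2-SVP; eight times out of ten the two lie within 0.3 kcal/mol; in 153 of the 162 ranked pairs the lower member stays the same; in this class one reaction energy alone shifts no more than a difference changes: 0.1 kcal/mol against 0.1 kcal/mol in the median; the counts compare one setting with the other and give no verdict on either level.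

This pair: a change of 0.6 kcal/mol in the difference, outside the 0.3 kcal/mol that covers eight pairs in ten; at B3LYP-D3(BJ)/def2-SVP the lower reaction energy belongs to the 3-nitrophenyl member; at B3LYP-D3(BJ)/def2-TZVP the call is too close.

How often such an estimate holds was counted on some computed cases of the class; for further cases it may hold less often.

On the same geometries the more reliable ωB97M-V/def2-TZVP gives reaction energies of -23.1 kcal/mol for the 3-nitrophenyl member and -22.9 kcal/mol for the propyl member.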